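The first thing a forecaster sees in `c1(nn(C2Cc3c(cccc3)C2)c2c1c(ncn2)N)-c1c[c:7]([cH:10][c:6](Cl)[cH:1]1)[O:11][CH2:9][CH:8]=[CH2:4]>>[CH2:9]=[CH:8][CH2:4][C@@H:10]1[C:7](=[O:11])C=C(c2nn(C3Cc4c(cccc4)C3)c3ncnc(N)c32)[CH:1]=[C:6]1Cl` is an allyl group on oxygen, attached to a benzene ring that also carries a chlorine and a fused heterocycle. The reaction is the Claisen rearrangement of an allyl aryl ether.

In the reactant, O11 links C7 of the ring to the methylene C9, and C9 carries the double bond between C8 and C4. C10 is the ring carbon with a hydrogen between C7 and C6, and C6 bears the chlorine. As drawn, C4-C10 forms and C9-O11 breaks. C4-C8 becomes single, C8-C9 turns into a double bond and O11-C7 becomes double. In the product, O11 is a ketone oxygen on C7, C10 bears the allyl group and a hydrogen, and the ring has lost its benzene pattern.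

The forecaster pictured one concerted movement of six electrons through a six-membered array. The forecaster expected the loss of the benzene pattern to weigh on the barrier. The forecaster reasoned from the parent allyl phenyl ether and expected the chlorine to leave the mechanism unchanged. The forecaster reasoned that the weak allylic carbon-oxygen bond should stretch first. The ring carbon C10 was thought to be a reluctant partner, so bond breaking should outrun bond making. The forecaster expected C9-O11 to be stretched at the saddle point and C4-C10 to be the longer of the two.

The origin of the coordinates and energies is OrbMol v2 (a neural network potential). Throughout, energies are gas-phase electronic energy, measured from the minimum on the reactant side, except where stated.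

The step comes out with a barrier of 38.5 kcal/mol. The blind guess of 36.0 kcal/mol for the barrier lay 2.5 kcal/mol too low. For the step as a whole, the computation yields a reaction energy of 10.8 kcal/mol, between the minima at either end. The path started from a single initial conformer.

Now the bonds themselves. The Wiberg bond orders come from GFN2-xTB. On the ring side, the computed structure has a C7-C10 bond order of 1.18 at the transition state, a C10-C6 bond order of 1.24 and a C6-C1 bond order of 1.55. The oxygen and the allyl unit carry an O11-C7 bond order of 1.43, a C8-C9 bond order of 1.48 and a C4-C8 bond order of 1.45. The two bonds drawn as forming and breaking show a C4-C10 bond order of 0.37 and a C9-O11 bond order of 0.33.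

Lengths give the other view of the same structures. The new bond shows C4-C10 of length 1.56 Å at the end of the path and C4-C10 measuring 2.13 Å in the transition state. The guess of 2.30 Å for C4-C10 was 0.17 Å too long. The bond that breaks shows C9-O11 measuring 1.43 Å at the start of the path and C9-O11 measuring 2.06 Å at the transition state. The forecast of 2.00 Å for C9-O11 proved 0.06 Å too short. The potential was trained to match ωB97M-V/def2-TZVPD. The energy of the saddle point was lowered by three tenths of a kcal/mol, to match DFT on related steps.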